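`FC(F)[C@@H:9]1[CH:7]=[CH:6][CH:8]=[CH:3]1`

Look at the bonds with me. H9-C9 breaks and H9-C3 forms: the hydrogen H9 leaves C9, the ring carbon that bears the difluoromethyl group, and arrives at the neighbouring ring carbon C3. That takes `FC(F)[C@@H:9]1[CH:7]=[CH:6][CH:8]=[CH:3]1` to `FC(F)[C:9]1=[CH:7][CH:6]=[CH:8][CH2:3]1`. What happens to the rest of the ring? Read it off the drawings. C9-C7 rises to a double bond, C7-C6 drops to a single bond, C6-C8 rises to a double bond, and C8-C3 drops to a single bond. The five-membered ring stays as it is, and the difluoromethyl group stays on C9, which goes from a carbon with four single bonds to one end of a double bond. C3 goes the other way and becomes a methylene carbon.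

Now you need an energy, and an energy always belongs to a convention. In what follows, the level is B3LYP-D3(BJ)/def2-SVP in the gas phase and the energies are given in electronic energy, unless something else is named; a barrier is counted from the reactant at its lowest located minimum. The saddle point and the minima on both sides were optimised there; the two other levels are single points on those structures.

What is open? How high is the barrier for moving H9 across, and what does each of the three levels make of it? How does the product compare with the reactant in energy?

Take the barriers to begin with. For this hydrogen shift, keeping the structures of the saddle point and of the minima on both sides as B3LYP-D3(BJ)/def2-SVP gave them, the barrier in electronic energy above the reactant at its lowest located minimum in the gas phase is 27.0 kcal/mol at B3LYP-D3(BJ)/def2-SVP, 28.0 kcal/mol at M06-2X/6-31G(d) and 28.3 kcal/mol at ωB97X-D/6-311+G(d,p).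

And the two sides of the reaction? At the geometry's own level the calculation finds a reaction energy of -1.5 kcal/mol in electronic energy between the separate, relaxed molecules of the two sides at B3LYP-D3(BJ)/def2-SVP in the gas phase. The next level yields a reaction energy of -0.4 kcal/mol in electronic energy between the separate, relaxed molecules of the two sides at M06-2X/6-31G(d)//B3LYP-D3(BJ)/def2-SVP in the gas phase. From the third level you get a reaction energy of -1.4 kcal/mol in electronic energy between the separate, relaxed molecules of the two sides at ωB97X-D/6-311+G(d,p)//B3LYP-D3(BJ)/def2-SVP in the gas phase.

Now the shifts against the geometry's own level, in the same order of levels. For the one, in electronic energy in the gas phase, the change from B3LYP-D3(BJ)/def2-SVP to M06-2X/6-31G(d)//B3LYP-D3(BJ)/def2-SVP moves the barrier, counted from the reactant at its lowest located minimum, by 1.0 kcal/mol, which counts as about the same. For the other, in electronic energy in the gas phase, the change from B3LYP-D3(BJ)/def2-SVP to ωB97X-D/6-311+G(d,p)//B3LYP-D3(BJ)/def2-SVP raises the barrier, counted from the reactant at its lowest located minimum, by 1.3 kcal/mol.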